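Take a look at the board, everyone: `c1csc([C:8]#[N+:4][O-:2])c1.CCOC(=O)[C:1]#[CH:3]>>CCOC(=O)[c:1]1[o:2][n:4][c:8](-c2cccs2)[cH:3]1`. What sits on the reacting atoms? On the left, C8 carries the thiophene ring and is triple-bonded to N4, which bears a formal plus charge and holds O2 with its formal minus charge. In the alkyne, C1 carries the ethyl ester group, and C3 carries a hydrogen. Which bonds must form? C8-C3 forms and O2-C1 forms, so a ring of five atoms closes: C1, O2, N4, C8 and C3. The thiophene ring stays on C8, and the ester group stays on C1.

The step drawn here, read from left to right, is a 1,3-dipolar cycloaddition of a nitrile oxide to an alkyne.

Now, how high is the barrier of this step? Is that one number or several? Which kind of energy do you quote, and from which zero do you count? Fix the setting now: the setting, unless another is named: electronic energy, ωB97M-V/def2-TZVP//B3LYP-D3(BJ)/def2-SVP, the gas phase, with a barrier measured from the separated molecules.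

What does the climb come to? The calculation gives a barrier of 12.2 kcal/mol in electronic energy above the separated molecules at ωB97M-V/def2-TZVP//B3LYP-D3(BJ)/def2-SVP in the gas phase. Bring in the zero-point energy, and the step shows a barrier of 12.5 kcal/mol in electronic energy with zero-point energy above the separated molecules at ωB97M-V/def2-TZVP//B3LYP-D3(BJ)/def2-SVP in the gas phase.

What comes next? The enthalpy of activation is the enthalpy of the transition state minus the enthalpy of the starting point of the count. For this step you read a barrier of 12.4 kcal/mol in enthalpy above the separated molecules at ωB97M-V/def2-TZVP//B3LYP-D3(BJ)/def2-SVP in the gas phase. The barrier, counted from the separated molecules, moves by 0.2 kcal/mol when enthalpy takes the place of electronic energy at B3LYP-D3(BJ)/def2-SVP in the gas phase: the two values count as about the same.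

Now turn to free energy: the step has a barrier of 24.2 kcal/mol in free energy (harmonic, 1 atm) above the separated molecules at ωB97M-V/def2-TZVP//B3LYP-D3(BJ)/def2-SVP in the gas phase. The barrier, counted from the separated molecules, rises by 12.0 kcal/mol when free energy (harmonic, 1 atm) takes the place of electronic energy at B3LYP-D3(BJ)/def2-SVP in the gas phase. And the treatment of the low modes? Here you read a barrier of 25.9 kcal/mol in free energy (low modes after Grimme, 1 atm) above the separated molecules at ωB97M-V/def2-TZVP//B3LYP-D3(BJ)/def2-SVP in the gas phase. What about the standard state? The harmonic treatment gives a barrier of 22.3 kcal/mol in free energy (harmonic, 1 M) above the separated molecules at ωB97M-V/def2-TZVP//B3LYP-D3(BJ)/def2-SVP in the gas phase. The treatment of the low modes after Grimme gives a barrier of 24.0 kcal/mol in free energy (low modes after Grimme, 1 M) above the separated molecules at ωB97M-V/def2-TZVP//B3LYP-D3(BJ)/def2-SVP in the gas phase.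

Each of these was counted from the separated molecules. From where else can you count? The two partners form a complex, and that minimum is a zero of its own. Counted from it, the step has a barrier of 18.1 kcal/mol in electronic energy above the complex of the two partners at ωB97M-V/def2-TZVP//B3LYP-D3(BJ)/def2-SVP in the gas phase. Return to free energy on that same zero, and the step has a barrier of 18.7 kcal/mol in free energy (low modes after Grimme, 1 atm) above the complex of the two partners at ωB97M-V/def2-TZVP//B3LYP-D3(BJ)/def2-SVP in the gas phase. How far apart do the two zeros lie? Counted from the complex of the two partners the barrier in electronic energy at B3LYP-D3(BJ)/def2-SVP in the gas phase is 8.6 kcal/mol higher than counted from the separated molecules. The depth of the complex is no sharp number here: in a double-zeta basis close partners borrow each other's basis functions, and that lowers both the complex and the transition state by a few kcal/mol against the separated molecules.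

Where does the step lead? The step has a reaction energy that comes to -82.3 kcal/mol in electronic energy between the minima at the two ends of the path at ωB97M-V/def2-TZVP//B3LYP-D3(BJ)/def2-SVP in the gas phase. The path shows a reaction energy that comes to -75.2 kcal/mol in electronic energy between the minima at the two ends of the path at B3LYP-D3(BJ)/def2-SVP in the gas phase.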